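`C[N+:1](=[CH2:6])[N-:9]C(=O)C(F)(F)F.Fc1ccc([C:4]#[CH:8])cc1`

Same in both reactions: the molecule `C[N+:1](=[CH2:6])[N-:9]C(=O)C(F)(F)F`, with the methylene carbon C6 double-bonded to N1 and the trifluoroacetyl group on N9, and a terminal alkyne whose two carbons are C4 and C8. The reaction as drawn for the first member: `C[N+:1](=[CH2:6])[N-:9]C(=O)C(F)(F)F.Fc1ccc([C:4]#[CH:8])cc1>>C[N:1]1[CH2:6][C:4](c2ccc(F)cc2)=[CH:8][N:9]1C(=O)C(F)(F)F`. Two bonds form, C6-C4 and N9-C8, and a ring closes through N1. C6-N1 drops to a single bond. The product `C[N:1]1[CH2:6][C:4](c2ccc(F)cc2)=[CH:8][N:9]1C(=O)C(F)(F)F` has a double bond between C4 and C8.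

What changes is one group, the one on C4. In the first member it is 4-fluorophenyl, with `[CH:8]#[C:4]c1ccc(F)cc1` as the alkyne. In the second it is 2-pyridyl, with `[CH:8]#[C:4]c1ccccn1`. The change sits directly on an atom that receives a new bond. In the 2-pyridyl member, the ring nitrogen is bonded to the ring carbon attached to C4. In the 4-fluorophenyl member, the fluorine stands at the para position. C8 carries a hydrogen in both.

Open questions: what does this swap do to the barrier, what does the transition state look like around C4, and where does each reaction end?

The barrier comes next. Unless something else is named, an energy here is an electronic energy at ωB97M-V/def2-TZVP on geometries from B3LYP-D3(BJ)/def2-SVP in the gas phase and a barrier is counted from the separated molecules. Going from the 4-fluorophenyl member to the 2-pyridyl member lowers the barrier in electronic energy above the separated molecules at ωB97M-V/def2-TZVP//B3LYP-D3(BJ)/def2-SVP in the gas phase by 4.5 kcal/mol, from 11.9 kcal/mol to 7.4 kcal/mol.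

Now the transition states. Charges are IAO charges and bond orders are Wiberg bond orders in the IAO basis, at B3LYP-D3(BJ)/def2-SVP. The transition state is early in both members. C6-C4 is the bond made at the changed carbon: how far has it come in each member? Then N9-C8, at the other end of the alkyne: how far has that one come? And what charges sit on C6, N9, C4 and C8? The two members are about the same in the share of its change in bond order that C6-C4 has made, the share of its change in bond order that N9-C8 has made, the charge on C6, the charge on N9, the charge on C4 and the charge on C8, all at the transition state.

The step ends at the ring-closed products, with `CN1CC(c2ccccn2)=CN1C(=O)C(F)(F)F` for the 2-pyridyl member. For the energy of the whole step, the reaction energy in electronic energy between the separate, relaxed molecules of the two sides at ωB97M-V/def2-TZVP//B3LYP-D3(BJ)/def2-SVP in the gas phase for the 2-pyridyl member, -62.5 kcal/mol, is lower than that for the 4-fluorophenyl member, -58.2 kcal/mol. For the same pair, the barrier in electronic energy above the separated molecules at B3LYP-D3(BJ)/def2-SVP in the gas phase for the 2-pyridyl member, 2.3 kcal/mol, is lower than that for the 4-fluorophenyl member, 7.6 kcal/mol.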